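Six reacting atoms make up the ring at the saddle point of the step `Br[C:4]([CH:9]=[CH2:1])=[CH2:5].CCC(=O)[C:8](C)=[CH2:2]>>CCC(=O)[C@@:8]1(C)[CH2:1][CH:9]=[C:4](Br)[CH2:5][CH2:2]1`: C1, C9, C4, C5, C2 and C8. As drawn, from left to right, this step is a Diels-Alder reaction.

In the diene `[CH2:1]=[CH:9][C:4](=[CH2:5])Br`, C4 bears the bromine atom and links C9 to C5, and the two methylene ends are C1 and C5. In the second partner, `[CH2:2]=[C:8](C)C(=O)CC`, C8 carries a methyl group and the propanoyl group and is doubly bonded to the methylene carbon C2. Two bonds form, C1-C8 and C5-C2. C9-C4 rises to a double bond, while C1-C9, C4-C5 and C8-C2 each drop to a single bond. The product `CCC(=O)[C@@:8]1(C)[CH2:1][CH:9]=[C:4](Br)[CH2:5][CH2:2]1` is a six-membered carbon ring in which C8 holds the methyl and propanoyl groups and C4 holds the bromine atom.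

The saddle point, which is endo and has the propanoyl carbonyl group s-cis to the reacting double bond beside it, and the minima on both sides were optimised at B3LYP-D3(BJ)/def2-SVP. Every other level here is a single point on those geometries. How high is the barrier on these structures, and what number does each level give? Which way does each shift go, and by how much?

The setting, unless another is named: electronic energy, B3LYP-D3(BJ)/def2-SVP, the gas phase, with a barrier measured from the separated molecules. For the saddle point as optimised, the calculation gives an 11.2 kcal/mol barrier in electronic energy above the separated molecules at B3LYP-D3(BJ)/def2-SVP in the gas phase. The first single point on the same structures yields a 15.3 kcal/mol barrier in electronic energy above the separated molecules at B3LYP-D3(BJ)/def2-TZVP//B3LYP-D3(BJ)/def2-SVP in the gas phase. With a second functional, the step has a 12.6 kcal/mol barrier in electronic energy above the separated molecules at PBE0-D3(BJ)/def2-TZVP//B3LYP-D3(BJ)/def2-SVP in the gas phase. The third functional in the series brings an 18.6 kcal/mol barrier in electronic energy above the separated molecules at ωB97X-D/def2-TZVP//B3LYP-D3(BJ)/def2-SVP in the gas phase.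

What, then, does the whole step release at each level? The optimised minima show a reaction energy that comes to -45.1 kcal/mol in electronic energy between the separate, relaxed molecules of the two sides at B3LYP-D3(BJ)/def2-SVP in the gas phase. The first single point on those minima yields a reaction energy that comes to -37.5 kcal/mol in electronic energy between the separate, relaxed molecules of the two sides at B3LYP-D3(BJ)/def2-TZVP//B3LYP-D3(BJ)/def2-SVP in the gas phase. The second has a reaction energy that comes to -49.2 kcal/mol in electronic energy between the separate, relaxed molecules of the two sides at PBE0-D3(BJ)/def2-TZVP//B3LYP-D3(BJ)/def2-SVP in the gas phase. The third brings a reaction energy that comes to -46.4 kcal/mol in electronic energy between the separate, relaxed molecules of the two sides at ωB97X-D/def2-TZVP//B3LYP-D3(BJ)/def2-SVP in the gas phase.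

Now the shifts of the barrier against the level of the geometry, in the same order. First comes the basis set: in electronic energy in the gas phase, the change from B3LYP-D3(BJ)/def2-SVP to B3LYP-D3(BJ)/def2-TZVP//B3LYP-D3(BJ)/def2-SVP raises the barrier, counted from the separated molecules, by 4.1 kcal/mol. For the second functional, in electronic energy in the gas phase, the change from B3LYP-D3(BJ)/def2-SVP to PBE0-D3(BJ)/def2-TZVP//B3LYP-D3(BJ)/def2-SVP raises the barrier, counted from the separated molecules, by 1.4 kcal/mol. For the third, in electronic energy in the gas phase, the change from B3LYP-D3(BJ)/def2-SVP to ωB97X-D/def2-TZVP//B3LYP-D3(BJ)/def2-SVP raises the barrier, counted from the separated molecules, by 7.4 kcal/mol.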